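Let's begin with what the drawing itself tells you, so look at the step: `C[CH:7]=[N+:8]=[N-:5].c1cc([C:2]#[CH:4])ccn1>>C[C@@H:7]1[N:8]=[N:5][C:2](c2ccncc2)=[CH:4]1`. What sits on the reacting atoms? On the left, C7 carries a methyl group and one hydrogen, and it is bonded to N8, which is bonded in turn to the end nitrogen, N5. In the second molecule, C4 is the end of the alkyne and carries a hydrogen, while C2 carries the pyridine ring.

Now, which bonds must change? Two bonds form: C7-C4 and N5-C2. C7-N8 drops to a single bond. C4-C2 is drawn triple on the left and double on the right. The product holds a ring of five atoms, made of C7, N8, N5, C2 and C4, and the pyridine ring stays on C2 as a substituent.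

The step drawn here, read from left to right, is a 1,3-dipolar cycloaddition of a diazo compound to an alkyne.

Where does the geometry come from? The saddle point and the minima on both sides were optimised at B3LYP-D3(BJ)/def2-SVP, in gas phase, and every other level is a single point on those geometries. At the saddle point the reacting atoms form a ring of five atoms. That leaves you with open questions. How high is the barrier at each level? How far does the number differ from one level to the next? And what happens to the reaction energy?

Energies are given in electronic energy at B3LYP-D3(BJ)/def2-SVP in the gas phase and a barrier is counted from the separated molecules, unless something else is named. The geometry's own level gives a barrier of 8.8 kcal/mol at B3LYP-D3(BJ)/def2-SVP in the gas phase, in electronic energy, above the separated molecules.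

Now keep the basis set and take away the dispersion term. There you find a barrier of 14.5 kcal/mol at B3LYP/def2-SVP//B3LYP-D3(BJ)/def2-SVP in the gas phase, in electronic energy, above the separated molecules. Next, change both the functional and the basis set. The calculation then has a barrier of 11.9 kcal/mol at M06-2X/6-311+G(d,p)//B3LYP-D3(BJ)/def2-SVP in the gas phase, in electronic energy, above the separated molecules. What about one further functional, with the dispersion term back in place and another basis set? Here you meet a barrier of 9.2 kcal/mol at PBE0-D3(BJ)/def2-TZVP//B3LYP-D3(BJ)/def2-SVP in the gas phase, in electronic energy, above the separated molecules.

Now the two sides of the step, in the same order of levels. The geometry's own level yields a reaction energy of -57.5 kcal/mol at B3LYP-D3(BJ)/def2-SVP in the gas phase, in electronic energy, between the separate, relaxed molecules of the two sides. Next comes a reaction energy of -51.5 kcal/mol at B3LYP/def2-SVP//B3LYP-D3(BJ)/def2-SVP in the gas phase, in electronic energy, between the separate, relaxed molecules of the two sides. The third entry is a reaction energy of -57.7 kcal/mol at M06-2X/6-311+G(d,p)//B3LYP-D3(BJ)/def2-SVP in the gas phase, in electronic energy, between the separate, relaxed molecules of the two sides. Last stands a reaction energy of -62.8 kcal/mol at PBE0-D3(BJ)/def2-TZVP//B3LYP-D3(BJ)/def2-SVP in the gas phase, in electronic energy, between the separate, relaxed molecules of the two sides.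

So how large are the shifts in the barrier against the geometry's own level? Start with the dispersion term. At B3LYP-D3(BJ)/def2-SVP, in electronic energy, the D3(BJ) dispersion term lowers the barrier, counted from the separated molecules, by 5.7 kcal/mol. Then take the next level in our order. From B3LYP-D3(BJ)/def2-SVP to M06-2X/6-311+G(d,p)//B3LYP-D3(BJ)/def2-SVP the barrier, counted from the separated molecules, rises by 3.1 kcal/mol; both barriers are in electronic energy in the gas phase. One level remains. From B3LYP-D3(BJ)/def2-SVP to PBE0-D3(BJ)/def2-TZVP//B3LYP-D3(BJ)/def2-SVP the barrier, counted from the separated molecules, moves by 0.4 kcal/mol: the two values count as about the same; both barriers are in electronic energy in the gas phase.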